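`C1CC[CH:9]([S:6][S@:8](C2OCCO2)=[O:1])C1`

What is the barrier of the step drawn below, and how does the quoted value depend on the starting point of the count and on the level of theory?

In the reactant, C9 is a carbon of a cyclopentane ring and carries H9 and S6. S6 is bonded to S8, and S8 carries O1 and the carbon between the two oxygen atoms of a five-membered ring. The step as drawn is `C1CC[CH:9]([S:6][S@:8](C2OCCO2)=[O:1])C1>>C1COC([S:8][OH:1])O1.C1CC[C:9](=[S:6])C1`. The step drawn here, read from left to right, is a syn elimination of a thiosulfinate over five centres, giving a thiocarbonyl compound and a sulfenic acid. H9-O1 forms, H9-C9 breaks and S6-S8 breaks. C9-S6 rises to a double bond and S8-O1 drops to a single bond. The reacting atoms form a ring of five atoms at the transition state.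

From these structures the forecaster reasoned that the cyclopentane ring could flatten toward the thiocarbonyl carbon at little cost. The forecaster argued that the two oxygen atoms near S8 would make O1 less basic toward H9 and would also weaken S6-S8. It judged that these two effects should roughly offset. A weak sulfur-sulfur bond and a well-aligned hydrogen transfer should put the barrier below that of the corresponding sulfoxide eliminations, but the forecaster thought the step would still need considerable geometric organisation. On the reaction energy, the forecaster reasoned that a carbon-hydrogen bond and a weak sulfur-sulfur bond would give way to a strong oxygen-hydrogen bond and a carbon-sulfur pi bond. It thought that pi bond notably weaker than a carbon-carbon pi bond. It expected the thiocarbonyl product to gain no stabilisation from conjugation. The forecaster concluded that the step should be mildly uphill.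

Unless the sentence names something else, read every energy as electronic energy at ωB97M-V/def2-TZVP on geometries from B3LYP-D3(BJ)/def2-SVP in the gas phase and every barrier as measured from the reactant at its lowest located minimum. The calculation arrives at a 28.3 kcal/mol barrier at ωB97M-V/def2-TZVP//B3LYP-D3(BJ)/def2-SVP in the gas phase, in electronic energy, above the reactant at its lowest located minimum. The blind forecast of 28.0 kcal/mol for the barrier in electronic energy above the reactant at its lowest located minimum at ωB97M-V/def2-TZVP//B3LYP-D3(BJ)/def2-SVP in the gas phase came out 0.3 kcal/mol too low, which counts as a hit.

A second starting point is available on the path itself, and from it the saddle point lies at a 25.4 kcal/mol barrier at ωB97M-V/def2-TZVP//B3LYP-D3(BJ)/def2-SVP in the gas phase, in electronic energy, above the minimum at the reactant end of the path.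

Now the level of theory. Level after level on the same structures (the saddle point and the minima on both sides, from B3LYP-D3(BJ)/def2-SVP), the barrier in electronic energy above the reactant at its lowest located minimum in the gas phase reads 15.3 kcal/mol at B3LYP-D3(BJ)/def2-SVP, 18.7 kcal/mol at B3LYP-D3(BJ)/6-31G(d), 20.7 kcal/mol at M06-2X/6-31G(d), 18.2 kcal/mol at ωB97X-D/def2-SVP and 28.3 kcal/mol at ωB97M-V/def2-TZVP. Taking the shifts one at a time, with B3LYP-D3(BJ)/def2-SVP as the reference, B3LYP-D3(BJ)/6-31G(d)//B3LYP-D3(BJ)/def2-SVP gives a barrier, counted from the reactant at its lowest located minimum, that is 3.4 kcal/mol higher, in electronic energy in the gas phase. With B3LYP-D3(BJ)/def2-SVP as the reference, M06-2X/6-31G(d)//B3LYP-D3(BJ)/def2-SVP gives a barrier, counted from the reactant at its lowest located minimum, that is 5.4 kcal/mol higher, in electronic energy in the gas phase. Next in the series, with B3LYP-D3(BJ)/def2-SVP as the reference, ωB97X-D/def2-SVP//B3LYP-D3(BJ)/def2-SVP gives a barrier, counted from the reactant at its lowest located minimum, that is 2.9 kcal/mol higher, in electronic energy in the gas phase.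

The step leads to a 3.2 kcal/mol reaction energy at ωB97M-V/def2-TZVP//B3LYP-D3(BJ)/def2-SVP in the gas phase, in electronic energy, between the minima at the two ends of the path. The same minima give a -2.6 kcal/mol reaction energy at B3LYP-D3(BJ)/def2-SVP in the gas phase, in electronic energy, between the minima at the two ends of the path. The separate molecules give a 13.2 kcal/mol reaction energy at ωB97M-V/def2-TZVP//B3LYP-D3(BJ)/def2-SVP in the gas phase, in electronic energy, between the separate, relaxed molecules of the two sides. The blind forecast of 8.0 kcal/mol for the reaction energy in electronic energy between the separate, relaxed molecules of the two sides at ωB97M-V/def2-TZVP//B3LYP-D3(BJ)/def2-SVP in the gas phase came out 5.2 kcal/mol too low.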